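Question: for the cycloaddition `Cl[C:4]1=[CH:9]C[CH:3]=[CH:7]1.N#C/[CH:6]=[CH:5]/Cl>>N#C[C@@H:6]1[C@@H:3]2C[C@@H:9]([C:4](Cl)=[CH:7]2)[C@H:5]1Cl`, describe the step from its structures and state how high its barrier stands at each level of theory applied to it.

Answer. The diene `Cl[C:4]1=[CH:9]C[CH:3]=[CH:7]1` is a ring of five carbon atoms, drawn with double bonds C9-C4 and C7-C3 and one methylene group between C9 and C3. C4 bears a chlorine atom; C9, C3 and C7 each bear a hydrogen atom. The second molecule, `N#C/[CH:6]=[CH:5]/Cl`, has a single carbon-carbon double bond, C5-C6, with the chlorine atom on C5 and the cyano group on C6, on opposite sides of the double bond as drawn.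

Two bonds form, C9-C5 and C3-C6. Thus the chlorine-bearing C5 is joined to C9, the neighbour of the chlorinated C4, and the cyano-bearing C6 is joined to C3. Within the diene, C9-C4 drops to a single bond, C7-C3 drops to a single bond, and C4-C7 rises to a double bond. In the other molecule, C5-C6 drops to a single bond. The product `N#C[C@H:6]1[C@H:5](Cl)[C@H:9]2C[C@@H:3]1[CH:7]=[C:4]2Cl` is bicyclic, with the methylene group as the bridge between C9 and C3. At the saddle point the reacting atoms form a ring of six atoms, and its shape is exo.

The saddle point and the minima on both sides were optimised at B3LYP-D3(BJ)/def2-SVP; each other level is a single point on those structures. How high is the barrier at the geometry's own level, and what does each other level give? As a convention, energies are given in electronic energy at B3LYP-D3(BJ)/def2-SVP in the gas phase, unless something else is named, and a barrier is counted from the separated molecules.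

For the barriers, the barrier in electronic energy above the separated molecules in the gas phase, always with the saddle point and the minima on both sides as optimised at B3LYP-D3(BJ)/def2-SVP, comes to 10.1 kcal/mol at B3LYP-D3(BJ)/def2-SVP, 14.1 kcal/mol at B3LYP-D3(BJ)/def2-TZVP and 12.3 kcal/mol at M06-2X/6-31G(d).

What is released on going to the product? At the geometry's own level the calculation finds a reaction energy of -29.1 kcal/mol in electronic energy between the separate, relaxed molecules of the two sides at B3LYP-D3(BJ)/def2-SVP in the gas phase. With the second basis set comes a reaction energy of -22.5 kcal/mol in electronic energy between the separate, relaxed molecules of the two sides at B3LYP-D3(BJ)/def2-TZVP//B3LYP-D3(BJ)/def2-SVP in the gas phase. The third level yields a reaction energy of -35.0 kcal/mol in electronic energy between the separate, relaxed molecules of the two sides at M06-2X/6-31G(d)//B3LYP-D3(BJ)/def2-SVP in the gas phase.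

How far does each barrier stand from that of the geometry's own level? Computed shifts answer this in the same order of levels: in electronic energy in the gas phase, the change from B3LYP-D3(BJ)/def2-SVP to B3LYP-D3(BJ)/def2-TZVP//B3LYP-D3(BJ)/def2-SVP raises the barrier, counted from the separated molecules, by 4.0 kcal/mol. For the remaining level, in electronic energy in the gas phase, the change from B3LYP-D3(BJ)/def2-SVP to M06-2X/6-31G(d)//B3LYP-D3(BJ)/def2-SVP raises the barrier, counted from the separated molecules, by 2.2 kcal/mol. Outside that comparison, ωB97M-V/def2-TZVP, which benchmarks usually find more accurate, gives this step a barrier of 15.9 kcal/mol and a reaction energy of -32.3 kcal/mol on the same geometries.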